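`CC[CH:7]=[N+:1]=[N-:3].C1[CH:5]=[CH:8]1`

Student: When the diazo compound meets cyclopropene, how do I follow the two new bonds along the path, and where on it does the top of the barrier lie?

Tutor: Begin with the ring in which everything happens. At the transition state the reacting atoms form a ring of five: C7, N1 and N3 from the diazo compound `CC[CH:7]=[N+:1]=[N-:3]`, and C5 and C8 from cyclopropene `C1[CH:5]=[CH:8]1`. C7 bears the ethyl group and is one end of the three-atom chain, while N3, with the formal negative charge, is the other end. C5 and C8 are the two doubly bonded carbons of the three-membered ring.

Now read off the product `CC[C@@H:7]1[N:1]=[N:3][C@@H:8]2C[C@H:5]12` what has to happen. C7-C5 forms and N3-C8 forms, and these are the two new bonds that close the ring. C7-N1 drops to a single bond, and C5-C8 drops to a single bond as well. The three-membered carbon ring stays whole and ends up sharing the C5-C8 edge with the new ring.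

That leaves three questions. How long are the two new contacts at the top of the barrier? Where along the path does that top lie? And how high is it?

Two conventions are needed for the numbers. For the energies, the level is B3LYP-D3(BJ)/def2-SVP in the gas phase and the energies are given in electronic energy, unless something else is named; a barrier is counted from the complex of the two partners. For the bonds, bond orders are Wiberg bond orders in the IAO basis and charges are IAO charges.

Look at the two gaps between the partners, from C7 across to C5 and from N3 across to C8, at a point close to the top of the climb. In the calculation, 26% into the stretch of the path in which the bonds change, the electronic energy at B3LYP-D3(BJ)/def2-SVP in the gas phase stands at 8.6 kcal/mol above the complex of the two partners; C7-C5 is 2.32 Å long (bond order 0.26), N3-C8 is 2.45 Å long (0.20).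

Where, then, is the saddle point itself? On the computed path, the transition state comes at 27% of the stretch of the path in which the bonds change. Judged by how far the bond changes have come, the transition state is early.

How high is it? The climb comes out as an 8.6 kcal/mol barrier in electronic energy above the complex of the two partners at B3LYP-D3(BJ)/def2-SVP in the gas phase. A second energy on the same geometry gives a 10.7 kcal/mol barrier in electronic energy above the complex of the two partners at ωB97M-V/def2-TZVP//B3LYP-D3(BJ)/def2-SVP in the gas phase.

Do the bonds change in separate episodes? As for the shape of the path, along the path the bonds change in one stage. Each new bond also has its own midpoint. For the carbon-carbon bond, C7-C5 is half changed at 42% of the stretch of the path in which the bonds change. For the nitrogen-carbon bond, N3-C8 is half changed at 51% of that stretch.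

Finally, go past both midpoints toward the product end and look at the same two contacts again, together with the energy. There, 77% into the stretch of the path in which the bonds change, the electronic energy at B3LYP-D3(BJ)/def2-SVP in the gas phase stands at 29.4 kcal/mol below the complex of the two partners; C7-C5 is 1.67 Å long (bond order 0.91), N3-C8 is 1.93 Å long (0.74).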